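The question is how high the barrier stands for each of the two orientations in which `CC(=O)C(C)=[N+]=[N-]` can add across the triple bond of `CC#Cc1cccnc1`, and what differs between the two transition states.

In the labelled diazo compound `CC(=O)[C:1](C)=[N+:9]=[N-:4]`, the carbon C1 carries a methyl group and an acetyl group and is joined to N9, which in turn is joined to the terminal nitrogen N4. N9 bears the positive formal charge and N4 the negative one. In the labelled alkyne `C[C:7]#[C:8]c1cccnc1`, C7 carries a methyl group and C8 carries a pyridyl ring. C1 and N4 are the two atoms that must bond to the alkyne, and the alkyne has two different ends, so two pairings exist.

Path 1 is drawn as `CC(=O)[C:1](C)=[N+:9]=[N-:4].C[C:7]#[C:8]c1cccnc1>>CC(=O)[C@@:1]1(C)[N:9]=[N:4][C:8](c2cccnc2)=[C:7]1C`: C1-C7 forms and N4-C8 forms. Path 2 is drawn as `CC(=O)[C:1](C)=[N+:9]=[N-:4].C[C:7]#[C:8]c1cccnc1>>CC(=O)[C@@:1]1(C)[N:9]=[N:4][C:7](C)=[C:8]1c1cccnc1`: C1-C8 forms and N4-C7 forms. Each path makes two new bonds and closes a five-membered ring of C1, N9, N4 and the two alkyne carbons. In both products C1-N9 drops to a single bond and C7-C8 drops to a double bond. In the product of path 1 the pyridyl ring on C8 stands next to N4 and the methyl group on C7 stands next to C1. In the product of path 2 the pyridyl ring on C8 stands next to C1 and the methyl group on C7 stands next to N4. At the transition state of each path the reacting atoms form a ring of five atoms, and in both transition states the acetyl carbonyl group is s-trans to the reacting C1-N9 double bond.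

From these structures the forecaster reasoned that C1 would act as the nucleophilic end of the dipole and N4 as the electrophilic end. It mistakenly reasoned that bonding of C1 to one alkyne carbon would leave the other carrying a growing electron deficiency, whereas attack by a nucleophile builds up negative charge on that other carbon. In path 1 that supposed deficiency would fall on C8, where the pyridyl ring could delocalize it. In path 2 it would fall on C7, with only a methyl group to help. The pyridyl ring on C8 should also have to twist against the acetyl and methyl groups on C1 in path 2. The forecaster expected that path 1 would have the lower barrier.

For the energies, unless something else is named, an energy here is an electronic energy at ωB97M-V/def2-TZVP on geometries from B3LYP-D3(BJ)/def2-SVP in the gas phase and a barrier is counted from the separated molecules. As for the barriers of the two orientations, the blind forecast that path 1 would have the lower barrier does not hold: the barrier in electronic energy above the separated molecules at ωB97M-V/def2-TZVP//B3LYP-D3(BJ)/def2-SVP in the gas phase on path 1, 18.0 kcal/mol, and that on path 2, 17.6 kcal/mol, are about the same.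

Path 1 pairs C1 with C7 and N4 with C8, and the calculation finds 2.28 Å for C1-C7 and 2.23 Å for N4-C8 at the transition state of path 1. Path 2 pairs C1 with C8 and N4 with C7, and its optimised structure has 2.34 Å for C1-C8 and 2.11 Å for N4-C7 at the transition state of path 2. Bond orders are Wiberg bond orders in the IAO basis and charges are IAO charges, at B3LYP-D3(BJ)/def2-SVP. Where on the path do these saddle points stand? The transition state is early in both paths.

How far apart are the two barriers? The barrier in electronic energy above the separated molecules at ωB97M-V/def2-TZVP//B3LYP-D3(BJ)/def2-SVP in the gas phase of path 2 and that of path 1 lie 0.4 kcal/mol apart, which counts as about the same. Path 2 and path 1 lie too close to name a winner.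

The alkyne carbons come next. In path 1 the calculation places -0.09 e on C8 at the transition state of path 1 and -0.05 e on C7. Path 2 has -0.09 e on C8 at the transition state of path 2 and -0.03 e on C7. On the two atoms of the diazo part that take up new bonds or partners, the two paths are about the same in the charge on C1 and the charge on N4, all at the transition state.

Now the two ring products: the reaction energy in electronic energy between the separate, relaxed molecules of the two sides at ωB97M-V/def2-TZVP//B3LYP-D3(BJ)/def2-SVP in the gas phase on path 1, -49.7 kcal/mol, and that on path 2, -49.0 kcal/mol, are about the same. A final pair of barriers remains: the barrier in electronic energy above the separated molecules at B3LYP-D3(BJ)/def2-SVP in the gas phase on path 1, 14.5 kcal/mol, and that on path 2, 13.6 kcal/mol, are about the same.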